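`O=[S@@:5]1[CH2:3][CH:1]=[CH:4][CH2:6][O:9]1>>O=[S:5]=[O:9].[CH2:3]=[CH:1][CH:4]=[CH2:6]`

`O=[S@@:5]1[CH2:3][C:1](c2cccc(F)c2)=[CH:4][CH2:6][O:9]1>>O=[S:5]=[O:9].Fc1cccc([C:1](=[CH2:3])[CH:4]=[CH2:6])c1`

The two reactions shown share their class: either one, taken from left to right as drawn, is a retro-hetero-Diels-Alder loss of sulfur dioxide from a sultine to a diene.

The single change between the two structures stands at C1: the hydrogen member has a hydrogen atom there, and the 3-fluorophenyl member has a 3-fluorophenyl group. The left-hand side of each reaction is one molecule, a sultine with a six-membered ring of S5, C3, C1, C4, C6 and O9. S5 also carries an oxygen outside the ring, and C1 and C4 are joined by a double bond. The right-hand side is two molecules: sulfur dioxide, made up of S5, O9 and that outer oxygen, and the diene, a chain of C3, C1, C4 and C6. In both members, the ring bonds C3-S5 and C6-O9 are gone on the right-hand side. No pair of atoms is bonded there that is unbonded on the left. C3-C1, C4-C6 and O9-S5, each single on the left, are double bonds on the right, and C1-C4 is a single bond there. The changed group sits on C1 on both sides, directly on an atom whose bonds change. In the ring, C1 stands between C3 and C4; in the diene, it is an inner carbon of the chain, with the group attached.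

Reactants and products keep the structures optimised at B3LYP-D3(BJ)/def2-SVP, at whichever level their energy is computed; for both members the reaction energy is taken between the separate, relaxed molecules of the two sides, right-hand side less left-hand side; the reaction energies compared are electronic ones, for the gas phase; a difference of 1.0 kcal/mol or less is too close to call; above that, the lower reaction energy is the more negative or less positive one.

At B3LYP-D3(BJ)/def2-SVP, 14.4 kcal/mol is computed as the reaction energy of the hydrogen member, 16.5 kcal/mol as that of the 3-fluorophenyl member, so that the hydrogen member lies 2.1 kcal/mol lower.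

At B3LYP-D3(BJ)/def2-TZVP the hydrogen member shows a reaction energy of 4.3 kcal/mol, the 3-fluorophenyl member one of 6.0 kcal/mol, so that the hydrogen member lies 1.7 kcal/mol lower.

The 3-fluorophenyl member's reaction energy less the hydrogen member's equals the energy of an exchange on paper, in which the 3-fluorophenyl member's reaction runs forwards and the hydrogen member's backwards.

The shifts from B3LYP-D3(BJ)/def2-SVP to B3LYP-D3(BJ)/def2-TZVP are -10.1 kcal/mol (the hydrogen member) and -10.5 kcal/mol (the 3-fluorophenyl member); the difference reads +2.1 kcal/mol at B3LYP-D3(BJ)/def2-SVP and +1.7 kcal/mol at B3LYP-D3(BJ)/def2-TZVP and so changes by 0.4 kcal/mol.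

Within the class (240 counted pairs from 221 reactions), a pair's difference changes by a median of 0.2 kcal/mol, against 10.9 kcal/mol for a reaction energy alone, both as sizes; in eight pairs out of ten the change is 0.6 kcal/mol or less; of 132 pairs with a lower member at B3LYP-D3(BJ)/def2-SVP, that member is still the lower at B3LYP-D3(BJ)/def2-TZVP in 117, the other one in none, and the call is too close in 15; this pair was itself counted.

If the pair is a new one of this class, take the difference at B3LYP-D3(BJ)/def2-TZVP to be its value at B3LYP-D3(BJ)/def2-SVP: within 0.6 kcal/mol of that value eight times out of ten; in 117 of the 132 ranked pairs the lower member stays the same; single reaction energies are shifted at least twice as much, 10.9 kcal/mol against 0.2 kcal/mol in the median; whether either level is right in itself, these counts do not say.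

In this pair the difference changes by 0.4 kcal/mol, within the rule's 0.6 kcal/mol; the ranking is the same both times: the hydrogen member lies lower at B3LYP-D3(BJ)/def2-SVP and at B3LYP-D3(BJ)/def2-TZVP.

How often such an estimate holds was counted on some computed cases of the class; for further cases it may hold less often.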